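Which bonds have to be made and broken in `[CH2:4]=[N+:6]=[N-:1].FC(F)[C:3]#[CH:8]>>FC(F)[C:3]1=[CH:8][N:1]=[N:6][CH2:4]1`?

As drawn, from left to right, this step is a 1,3-dipolar cycloaddition of a diazo compound to an alkyne.

C4-C3 and N1-C8 are the two bonds that form, and no bond breaks outright. C4-N6 drops to a single bond. C3-C8 is triple on the left side and double in the product. Two molecules stand on the left. The diazo compound `[CH2:4]=[N+:6]=[N-:1]` is a chain of three heavy atoms: C4 carries two hydrogens and is doubly bonded to N6, which bears the formal positive charge, and N6 is doubly bonded to the terminal N1, which bears the formal negative charge. The alkyne `[CH:8]#[C:3]C(F)F` has a terminal C8 with one hydrogen, and its other alkyne carbon, C3, carries the difluoromethyl group. One molecule stands on the right: `FC(F)[C:3]1=[CH:8][N:1]=[N:6][CH2:4]1`, a ring of five atoms in the order C3, C8, N1, N6, C4, with no formal charges.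

The comparison is of electronic energies in the gas phase; the geometries come from B3LYP-D3(BJ)/def2-SVP and stay the same at both levels; each reaction energy is taken between the separate, relaxed molecules of the two sides. From B3LYP-D3(BJ)/def2-SVP to ωB97M-V/def2-TZVP this step's reaction energy goes from -58.7 kcal/mol to -60.5 kcal/mol; the shift is -1.8 kcal/mol. Within the class, over 479 counted steps, the shift has its median at -2.4 kcal/mol; -4.2 kcal/mol to -0.6 kcal/mol holds eight of ten; this step is among those counted and lies inside that span. For a further step in this class, the class's rule gives its reaction energy at ωB97M-V/def2-TZVP as the one at B3LYP-D3(BJ)/def2-SVP less 2.4 kcal/mol, allowing 1.8 kcal/mol, as far as that span reaches from the median; that margin is on the change of level alone. Applied to this step, the rule turns -58.7 kcal/mol into -61.1 kcal/mol (less 2.4 kcal/mol); the value computed at ωB97M-V/def2-TZVP is -60.5 kcal/mol; the difference, 0.6 kcal/mol, is inside the margin.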